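A: Take this step: `C/[CH:5]=[CH:3]/[CH-:9][N+:6](C1OCCO1)=[CH2:7]>>C[C@H:5]1[CH2:7][N:6](C2OCCO2)[CH:9]=[CH:3]1`. C5 carries a methyl group and is doubly bonded to C3, and C3 is bonded to C9. C7 is a methylene end, doubly bonded to N6. N6 holds the formal positive charge and C9 the formal negative one. The remaining substituent on the nitrogen is a saturated five-membered ring with two oxygen atoms, joined through the carbon between them.

B: Which bonds have to change?

A: C7-C5 forms as a new bond. N6-C7 drops to a single bond, C3-C5 drops to a single bond, and C9-C3 rises to a double bond. The product is `C[C@@H]1C=CN(C2OCCO2)C1`. Its new ring has five atoms, one of them the nitrogen, and both formal charges are gone. The step drawn here, read from left to right, is a 1,5-electrocyclisation of a C-vinyl azomethine ylide.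

B: Where do the structures for this step come from?

A: The saddle point and the minima on both sides were optimised at B3LYP-D3(BJ)/def2-SVP. Every other level is a single point on those structures.

B: What happens to the barrier at those other levels? And what are the values themselves?

A: For the energies, unless something else is named, barriers are counted from the reactant at its lowest located minimum and given in electronic energy, in the gas phase, at B3LYP-D3(BJ)/def2-SVP. Stay with one functional and change the basis set: with B3LYP-D3(BJ)/def2-SVP as the reference, B3LYP-D3(BJ)/def2-TZVP//B3LYP-D3(BJ)/def2-SVP moves the barrier, counted from the reactant at its lowest located minimum, by no more than 0.1 kcal/mol, in electronic energy in the gas phase: the two values count as about the same.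

B: And with a change of functional?

A: The next functional comes with both basis sets. On the first of them, with B3LYP-D3(BJ)/def2-SVP as the reference, PBE0-D3(BJ)/def2-SVP//B3LYP-D3(BJ)/def2-SVP moves the barrier, counted from the reactant at its lowest located minimum, by no more than 0.9 kcal/mol, in electronic energy in the gas phase: the two values count as about the same. On the second, with B3LYP-D3(BJ)/def2-SVP as the reference, PBE0-D3(BJ)/def2-TZVP//B3LYP-D3(BJ)/def2-SVP moves the barrier, counted from the reactant at its lowest located minimum, by no more than 1.0 kcal/mol, in electronic energy in the gas phase: the two values count as about the same.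

B: What about the remaining functional?

A: With B3LYP-D3(BJ)/def2-SVP as the reference, ωB97M-V/def2-TZVP//B3LYP-D3(BJ)/def2-SVP gives a barrier, counted from the reactant at its lowest located minimum, that is 2.4 kcal/mol lower, in electronic energy in the gas phase.

B: Now the barriers themselves, level by level.

A: In the calculation, one set of structures, the saddle point and the minima on both sides as optimised at B3LYP-D3(BJ)/def2-SVP, gives a barrier in electronic energy above the reactant at its lowest located minimum in the gas phase of 10.2 kcal/mol at B3LYP-D3(BJ)/def2-SVP, 10.3 kcal/mol at B3LYP-D3(BJ)/def2-TZVP, 9.2 kcal/mol at M06-2X/6-31G(d), 9.3 kcal/mol at PBE0-D3(BJ)/def2-SVP, 9.2 kcal/mol at PBE0-D3(BJ)/def2-TZVP and 7.8 kcal/mol at ωB97M-V/def2-TZVP.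

B: And the reaction energy, from the reactant to the product?

A: For this step the calculation gives a -39.9 kcal/mol reaction energy in electronic energy between the reactant and the product, each at its lowest located minimum at B3LYP-D3(BJ)/def2-SVP in the gas phase. Alongside it stands a -38.3 kcal/mol reaction energy in electronic energy between the reactant and the product, each at its lowest located minimum at B3LYP-D3(BJ)/def2-TZVP//B3LYP-D3(BJ)/def2-SVP in the gas phase. Next comes a -48.4 kcal/mol reaction energy in electronic energy between the reactant and the product, each at its lowest located minimum at M06-2X/6-31G(d)//B3LYP-D3(BJ)/def2-SVP in the gas phase. Then there is a -45.7 kcal/mol reaction energy in electronic energy between the reactant and the product, each at its lowest located minimum at PBE0-D3(BJ)/def2-SVP//B3LYP-D3(BJ)/def2-SVP in the gas phase, and beside that a -44.6 kcal/mol reaction energy in electronic energy between the reactant and the product, each at its lowest located minimum at PBE0-D3(BJ)/def2-TZVP//B3LYP-D3(BJ)/def2-SVP in the gas phase. The remaining value is a -49.6 kcal/mol reaction energy in electronic energy between the reactant and the product, each at its lowest located minimum at ωB97M-V/def2-TZVP//B3LYP-D3(BJ)/def2-SVP in the gas phase.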